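The forecaster in this case could see the structures, the bonds that change, the level of theory and the medium; no number from the calculation was in its view. The reaction as drawn is `C=C[CH:8]([OH:6])[O:3]C[C:5](C)=[CH2:9]>>C=C[CH:8]=[O:6].C[C:5]1([CH3:9])C[O:3]1`. C8 carries the vinyl group, O6 with H6 on it, and O3. O3 is joined through a methylene group to C5, which bears a methyl group and a double bond to the terminal C9. Across the arrow, C9-H6 forms, C5-O3 forms, H6-O6 breaks and O3-C8 breaks, while C8-O6 rises to a double bond and C5-C9 drops to a single bond. One of the two products carries a three-membered ring that holds one oxygen and two carbons.

The forecaster reasoned that the step should be one cyclic transfer: H6 would pass from O6 to C9 while O3 would leave C8 and close onto C5. It reasoned that the double bond growing at C8 should help that side and that the vinyl group should add some conjugation. The forecaster judged the other side to be awkward, since an oxygen would have to close a three-membered ring on C5 while a hydrogen would have to reach an unactivated terminal carbon. It expected no polar or radical assistance, and it concluded that the barrier should stand above ordinary pericyclic values. It assumed that the reaction would be close to thermoneutral or mildly uphill, and it concluded that the transition state should be central. It expected H6-O6 to be clearly stretched and O3-C8 to be stretched yet still partly bonded.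

How high does the climb go? Unless something else is named, an energy here is an electronic energy at B3LYP-D3(BJ)/def2-SVP in the gas phase, and a barrier is counted from the minimum at the reactant end of the path. For this step the calculation finds a barrier in electronic energy above the minimum at the reactant end of the path at B3LYP-D3(BJ)/def2-SVP in the gas phase that comes to 52.3 kcal/mol; the blind forecast of 58.0 kcal/mol for the barrier in electronic energy above the minimum at the reactant end of the path at B3LYP-D3(BJ)/def2-SVP in the gas phase came out 5.7 kcal/mol too high. Next comes a reaction energy in electronic energy between the minima at the two ends of the path at B3LYP-D3(BJ)/def2-SVP in the gas phase that comes to 6.7 kcal/mol.

The transfer of H6 starts from H6-O6 measuring 0.97 Å at the reactant end of the path. The optimised structure has H6-O6 measuring 1.41 Å at the transition state, and the forecast of 1.25 Å for H6-O6 came out 0.16 Å too short. At C8 the reactant has O3-C8 measuring 1.43 Å at the reactant end of the path. The saddle point shows O3-C8 measuring 1.89 Å at the transition state; the forecast of 1.90 Å for O3-C8 came out 0.01 Å too long, which counts as a hit. Of the two new bonds, the computed saddle point has C9-H6 measuring 1.26 Å and C5-O3 measuring 2.07 Å. The far end of the reaction has C9-H6 measuring 1.10 Å at the product end of the path and C5-O3 measuring 1.44 Å.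

The motion across the saddle point comes with a single imaginary frequency of 1027i cm-1. Of the stretching of the four forming and breaking bonds in the imaginary mode, H6-O6 makes up 57%, and of the stretching of the four forming and breaking bonds in the imaginary mode, C9-H6 makes up 40%.

What remains is the look of the transition state. The bond orders are of Wiberg's kind, in the IAO basis and the charges are IAO charges. The two bonds that change order have a bond order of 1.44 for C8-O6 at the transition state and a bond order of 1.32 for C5-C9. Among the forming bonds, C9-H6 has covered 58% of the way to its product bond order, and C5-O3 has covered 33% of the way to its product bond order. Among the breaking bonds, H6-O6 has covered 67% of the way to its product bond order, and O3-C8 has covered 55% of the way to its product bond order. On average the four forming and breaking bonds stand at 53% of their change in bond order, and the blind forecast that the transition state would be central holds: the transition state is central.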